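`C[C:8]#[N+:7][CH2-:6].C[C:3](C=O)=[CH2:2]`

A methyl group sits on C8 of the nitrile ylide `C[C:8]#[N+:7][CH2-:6]`, whose N7 bears the formal positive charge and whose methylene end C6 bears the formal negative charge. The alkene `C[C:3](C=O)=[CH2:2]` has a methyl group and an aldehyde group on C3, and its other alkene carbon, C2, is a methylene end. The product is `C[C:8]1=[N:7][CH2:6][C@@:3](C)(C=O)[CH2:2]1`. The step drawn here, read from left to right, is a 1,3-dipolar cycloaddition of a nitrile ylide to an alkene. Two bonds are new on the product side: C8-C2 forms between the methyl-bearing carbon of the ylide and the methylene end of the alkene, and C6-C3 forms between the methylene end of the ylide and the alkene carbon with the two groups. No bond is gone. C2-C3 drops to a single bond, and the triple bond of the ylide stands as a double bond in the product. The product is a five-membered ring holding one nitrogen atom, and it carries no formal charges. C3 is a stereocentre there, drawn with one configuration. Electronic energies in the gas phase are used throughout; only the level of the energy changes: the geometries are those of B3LYP-D3(BJ)/def2-SVP; a reaction energy is the difference between the separate, relaxed molecules of the two sides. This step's reaction energy reads -67.4 kcal/mol at B3LYP-D3(BJ)/def2-SVP and -62.8 kcal/mol at B3LYP-D3(BJ)/def2-TZVP; that is a shift of +4.6 kcal/mol. For this class (262 counted steps), the median shift is +4.9 kcal/mol, with eight of ten between +4.1 kcal/mol and +5.8 kcal/mol; this step, one of those counted, lies inside that span. With a further step of this class in hand, the class's rule gives its reaction energy at B3LYP-D3(BJ)/def2-TZVP as the one at B3LYP-D3(BJ)/def2-SVP plus 4.9 kcal/mol; the margin is 0.9 kcal/mol, as far as that span reaches from the median; the margin is on the shift between the two levels alone, not on how accurate either level is. This step by the rule: -67.4 kcal/mol plus 4.9 kcal/mol comes to -62.5 kcal/mol, against -62.8 kcal/mol at B3LYP-D3(BJ)/def2-TZVP; the difference, 0.3 kcal/mol, is inside the margin. B3LYP-D3(BJ)/def2-TZVP puts this step's reaction energy too high: on the same geometries ωB97M-V/def2-TZVP gives -75.0 kcal/mol.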